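Bonds to make and break in `C[C@:8]1(c2ncco2)[CH:2]=[CH:9][O:3]1>>C/[C:8](c1ncco1)=[CH:2]/[CH:9]=[O:3]`: O3-C8 breaks, and no new bond forms anywhere. The rest is a change of order between atoms that are already joined: O3-C9 rises to a double bond, C2-C8 rises to a double bond, and C9-C2 drops to a single bond.

Note to self, read the left side with care. O3, C8, C2 and C9 close a four-membered ring, with the ring double bond between C2 and C9, and O3 joined by single bonds to C9 and to C8. C8 carries four different neighbours: O3, C2, a methyl group and an oxazole ring, bound through the ring carbon between its nitrogen and its oxygen. So C8 is a stereocentre in the reactant, and the drawing gives it one definite configuration.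

Now the right side. The ring is open, and the four atoms run as a chain: C8, C2, C9, O3. C9 is an aldehyde carbon with O3 as its oxygen. The double bonds C2-C8 and O3-C9 flank the single bond C9-C2. C8 has three neighbours here, so the stereocentre is lost. The drawing fixes the geometry of the C2-C8 double bond: the methyl group stands opposite C9, and the oxazole ring stands on the same side as C9.

Bookkeeping: no hydrogen moves, as C2 and C9 each hold their one hydrogen on both sides. The methyl group and the oxazole ring stay on C8 throughout, and the oxazole ring is drawn alike on both sides.

How high is the saddle point between these two structures?

Energies are electronic, at B3LYP-D3(BJ)/def2-SVP; the barrier is counted from the minimum at the reactant end of the path; each number in a solvent rests on single points at the gas-phase geometries and is set against the gas phase; 0.5 kcal/mol or less counts as about the same. For this ring opening the calculation finds a barrier of 19.6 kcal/mol in the gas phase. Acetonitrile lowers the barrier by 1.6 kcal/mol in the conductor-like model and lowers it by 1.2 kcal/mol in SMD. Toluene lowers the barrier by 0.8 kcal/mol in the conductor-like model and lowers it by 0.5 kcal/mol in SMD: the second counts as about the same as in the gas phase. Acetonitrile leaves the barrier 0.8 kcal/mol below where toluene leaves it, both in the conductor-like model. By charge is meant the IAO charge. The labelled atoms are the ring oxygen O3, the ring carbon C8 with its methyl group and oxazole ring, and the two alkene carbons C2 and C9 of the reactant as drawn, and the bonds that change at them are O3-C8, O3-C9, C2-C8 and C9-C2. At the transition state the labelled atoms bear 0.20 e more charge, signs aside, than at the reactant end of the path. Of every 100 steps computed alike whose labelled atoms bear over 0.10 e more charge, signs aside, at the transition state, acetonitrile in the conductor-like model lowers the barrier in 64, leaves it about the same in 21 and raises it in 15: this step is one of the 64 with the lower barrier; in SMD acetonitrile lowers this step's barrier.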